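`C[C:2](C)=[O+:3][O-:6].CC(C)CC[NH2:9]`

The bonds to be made and broken join the named atoms C2, N9, O6 and H9 in `C[C:2](C)=[O+:3][O-:6].CC(C)CC[NH2:9]>>CC(C)CC[NH:9][C:2](C)(C)[O:3][OH:6]`. The step drawn here, read from left to right, is an addition of an N-H bond across a carbonyl oxide. The left side holds two separate molecules. One is the carbonyl oxide `C[C:2](C)=[O+:3][O-:6]`, a chain of C2, O3 and O6 drawn with a formal positive charge on O3 and a formal negative charge on O6, and with a double bond between C2 and O3. The other is the primary amine `CC(C)CC[NH2:9]`, whose nitrogen N9 carries an isopentyl chain and two hydrogens, one of them H9. The right side holds one neutral molecule, `CC(C)CC[NH:9][C:2](C)(C)[O:3][OH:6]`. The new bond C2-N9 joins the central carbon of the carbonyl oxide to the amine nitrogen. The bond N9-H9 breaks, and the new bond O6-H9 forms at the terminal oxygen, which turns that end of the chain into a hydroperoxide group. C2-O3 drops to a single bond, and the formal charges on O3 and O6 are gone. C2 bears two methyl groups, and in the product it is a saturated carbon with no hydrogen on it. N9 keeps its second hydrogen and is now the nitrogen of a secondary amine. A single level serves throughout, B3LYP-D3(BJ)/def2-SVP in the gas phase, for geometries and harmonic frequencies too; in this class two molecules become one; for both reaction energies the reactant side's energy is taken off the product side's: a difference between the separate, relaxed molecules of the two sides; ideal gases, 1 atm for each species, 298.15 K: so the free energies are defined; the entropy term is the step's change of entropy times minus the temperature, and entropy that is lost gives that term a plus sign. This step has an electronic reaction energy of -44.8 kcal/mol; in free energy it stands at -28.0 kcal/mol: a correction of +16.8 kcal/mol. One molecule is left where two moved and turned freely, their lost motion now vibration: the entropy term alone comes to +14.0 kcal/mol; beside the entropy term stands +2.8 kcal/mol of zero-point energy and thermal enthalpy. Class aside, over 30,148 computed steps in which two molecules become one, none larger than 28 non-hydrogen atoms, the median correction is +18.1 kcal/mol, four in five from +16.0 kcal/mol to +19.8 kcal/mol; for a step whose class is not counted, that gives the rule by the count of molecules: electronic reaction energy plus 18.1 kcal/mol, margin 2.1 kcal/mol. That count is mostly of cycloadditions, though, and a whole class of any kind can lie outside its margin, often at about 15 kcal/mol. In this class by itself 41 steps are counted: a median correction of +15.8 kcal/mol, with four in five from +13.9 kcal/mol to +17.2 kcal/mol; this step lies inside that range. On a further step of the class the estimate of the reaction energy in free energy is its electronic reaction energy plus 15.8 kcal/mol, with a margin of 1.9 kcal/mol, that range's farthest reach from its median, which covers at least four in five of the counted steps; such a margin covers the correction alone and says nothing of how accurate either reaction energy is. This step by the count of molecules: -26.7 kcal/mol, against -28.0 kcal/mol from the calculation, a gap of 1.3 kcal/mol, inside the count's margin of 2.1 kcal/mol. The class's rule yields -44.8 kcal/mol plus 15.8 kcal/mol, that is -29.0 kcal/mol, and leaves 1.0 kcal/mol to the computed -28.0 kcal/mol: inside the class's margin of 1.9 kcal/mol; here the class's rule comes nearer.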